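What sits on the reacting atoms can be read off the structures as drawn, `CO[C:5]1=[CH:9][C@H:3](c2cccnc2)[C:6]1=O>>CO[C:5](/[CH:9]=[CH:3]\c1cccnc1)=[C:6]=O`.

The step drawn here, read from left to right, is an electrocyclic ring opening of a cyclobutenone to a vinylketene.

Which groups stand on the four ring carbons of the reactant? C5 bears a methoxy group, attached through its oxygen. C9 bears one hydrogen. C3 bears one hydrogen and a pyridine ring, attached at the position meta to the pyridine nitrogen, and C3 is the one stereocentre of the molecule. C6 is the carbonyl carbon, and its oxygen is its only substituent outside the ring.

How are these carbons linked? The reactant's ring has four members and runs C5, C9, C3, C6 and back to C5. C5-C9 is the drawn double bond of the ring, and the other three ring bonds are drawn single. The carbonyl carbon C6 therefore has the methoxy-bearing C5 as one ring neighbour and the pyridine-bearing C3 as the other.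

Which bond is broken? C6-C3 breaks, and with it the ring is lost. This is the only bond between two atoms that is lost, and no atom gains a new neighbour. Both hydrogens, the methoxy group and the pyridine ring stay on the carbons that bear them in the reactant.

What is new in the product? C6-C5 rises to a double bond, so C6 now carries two double bonds, one to C5 and one to its oxygen, as the carbon of the ketene. C5-C9 drops to a single bond, and C5 keeps the methoxy group. C9-C3 rises to a double bond, so C3 is now an alkene carbon and a stereocentre no longer. The product is drawn with C5 and the pyridine ring cis across C9-C3.

Both barriers count from the minimum at the reactant end of the path, at B3LYP-D3(BJ)/def2-SVP, with geometries and harmonic frequencies of that level, as an ideal gas at 298.15 K and 1 atm; in this class one molecule passes through the saddle point.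

From electronic to Gibbs free energy a barrier adds three changes: zero-point energy, thermal enthalpy, and entropy times minus the temperature.

29.2 kcal/mol in electronic energy, 28.1 kcal/mol in free energy: a correction of -1.1 kcal/mol.

96 reactions of the class are counted: their median correction is -1.4 kcal/mol, and four of five run from -2.0 kcal/mol to -1.0 kcal/mol; here it lies inside that range.

A margin of 0.6 kcal/mol around the electronic barrier less 1.4 kcal/mol took in at least four in five of these reactions: keep it for a further reaction.

29.2 kcal/mol less 1.4 kcal/mol leaves 27.8 kcal/mol; computed: 28.1 kcal/mol; the gap, 0.3 kcal/mol, lies inside the margin.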